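On seeing `C(C)Cc1cc(cc([c:3]1[O-:5])C#N)C(N1CC=CC1)=O.[CH3:8][Br:7]>>c1(cc(C(=O)N2CC=CC2)cc([c:3]1[O:5][CH3:8])C#N)CCC.[Br-:7]` the forecaster pictured O5 attacking C8 from the side opposite Br7. As drawn, the step is a halide displacement at carbon by an aryloxide. As drawn, two bonds change: O5-C8 forms and C8-Br7 breaks. In the substrate C3 bears O5, the two ring neighbours of C3 bear the propyl and cyano groups, and the amide group stands opposite C3 on the ring. The amide nitrogen lies in a five-membered ring with one carbon-carbon double bond. In the bromomethane C8 carries three hydrogens and Br7.

The forecaster judged this oxygen a weak attacker. It reasoned that the negative charge would be spread into the ring and onto the cyano and amide groups. It argued that this charge would have to gather on oxygen and then pass to bromide, at a cost in delocalization energy. The forecaster expected an ordinary aryloxide to meet a lower barrier with bromomethane. It expected the two acceptor groups here to raise that barrier. The forecaster reasoned that the step would release energy, since a carbon-oxygen bond would form and bromide would be a stable anion. It inferred from this that C8-Br7 should be stretched at the saddle point, and that O5-C8 should stay well above its final length.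

A neural network potential named OrbMol v2 gave both geometries and energies. Throughout, barriers count from the complex of the two partners, as gas-phase free energy (low modes after Grimme, 1 atm and 298 K), unless noted.

How high the step stands comes first. The calculation gives it a barrier of 20.1 kcal/mol. The blind forecast of 17.0 kcal/mol for the barrier turned out 3.1 kcal/mol too low. One initial conformer stands behind the barrier.

The geometry around C8 is the next question. GFN2-xTB gave the Wiberg bond orders and the charges. The two changing bonds come out with an O5-C8 bond order of 0.45 at the transition state and a C8-Br7 bond order of 0.44. The bond from the ring to the attacking oxygen shows a C3-O5 bond order of 1.30. The three reacting atoms around the methyl carbon make an angle O5-C8-Br7 of 175° in the transition state. As for the charge on each reacting molecule, the substrate has given up charge at the saddle point, and the bromomethane has taken up charge at the transition state.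

The lengths remain. For the breaking bond the optimised structures have a C8-Br7 distance of 1.96 Å at the reactant end of the path and C8-Br7 at 2.52 Å in the transition state. The forecast of 2.33 Å for C8-Br7 ended up 0.19 Å too short. The forming bond appears with O5-C8 at 1.44 Å at the end of the path and O5-C8 at 1.89 Å at the saddle point. The forecast of 2.00 Å for O5-C8 came out 0.11 Å too long. The potential stands in for ωB97M-V in def2-TZVPD.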